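`c1n[nH][c:8](=[O:9])[nH:1]1`

A: Start with the ring in which the bonds change. At the saddle point the reacting atoms N1, C8, O9 and H1 form a ring of four atoms.

B: Draw me the two ends.

A: The reactant is `c1n[nH][c:8](=[O:9])[nH:1]1`. N1 carries H1 and sits next to the carbonyl carbon C8, which bears O9. The product is `c1n[nH][c+:8]([OH:9])[n-:1]1`, where the former H1 stands on O9.

B: So the hydrogen moves from nitrogen to oxygen across C8.

A: Yes. O9-H1 forms and N1-H1 breaks, in the same step. O9-C8 drops to a single bond, as the drawing of the product shows. That drawing also puts a positive formal charge on C8 and a negative one on N1.

B: Nothing outside the molecule helps to carry the hydrogen?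

A: Nothing. One molecule, one hydrogen, one ring of four reacting atoms at the saddle point.

B: Where were the geometries found?

A: The saddle point and the minima on both sides were optimised at B3LYP-D3(BJ)/def2-SVP. The other levels are single points on those geometries.

B: Then I have questions. How high is the barrier at the geometry's own level? What remains when the dispersion term is left out? What does the third level give?

A: A convention before any number: what follows is electronic energy at B3LYP-D3(BJ)/def2-SVP in the gas phase wherever nothing else is named, with each barrier counted from the minimum at the reactant end of the path.

B: Now the barriers, one level after another.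

A: The calculation gives this: on the geometries optimised at B3LYP-D3(BJ)/def2-SVP, the saddle point's and those of the minima on both sides, the barrier in electronic energy above the minimum at the reactant end of the path in the gas phase comes to 53.8 kcal/mol at B3LYP-D3(BJ)/def2-SVP, 53.6 kcal/mol at B3LYP/def2-SVP and 53.1 kcal/mol at M06-2X/def2-TZVP.

B: And the reaction energies?

A: At the geometry's own level the calculation gives a reaction energy of 10.2 kcal/mol in electronic energy between the minima at the two ends of the path at B3LYP-D3(BJ)/def2-SVP in the gas phase. Leaving out the dispersion term, it gives a reaction energy of 9.8 kcal/mol in electronic energy between the minima at the two ends of the path at B3LYP/def2-SVP//B3LYP-D3(BJ)/def2-SVP in the gas phase. The third level yields a reaction energy of 5.8 kcal/mol in electronic energy between the minima at the two ends of the path at M06-2X/def2-TZVP//B3LYP-D3(BJ)/def2-SVP in the gas phase.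

B: Back to the barrier. What does the dispersion term do to it?

A: For this hydrogen shift, at B3LYP-D3(BJ)/def2-SVP, in electronic energy, the D3(BJ) dispersion term moves the barrier, counted from the minimum at the reactant end of the path, by 0.2 kcal/mol, which counts as about the same.

B: And the change to the third level?

A: For the same saddle point, going from B3LYP-D3(BJ)/def2-SVP to M06-2X/def2-TZVP//B3LYP-D3(BJ)/def2-SVP, in electronic energy in the gas phase, moves the barrier, counted from the minimum at the reactant end of the path, by 0.7 kcal/mol, which counts as about the same.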